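`[CH:7]#[N+:9][CH2-:2].C[C:3](C(F)(F)F)=[CH2:4]`

What does swapping the formyl group on C3 for a trifluoromethyl group do to the barrier of this ring closure?

Start with what the drawings show. One partner is the same in both reactions: `[CH:7]#[N+:9][CH2-:2]`, a chain of three atoms, C7, N9 and C2. The other partner is an alkene with a methylene end, C4, and a second carbon, C3, that carries a methyl group and the group we vary. In the trifluoromethyl member that alkene is `[CH2:4]=[C:3](C)C(F)(F)F`; in the formyl member it is `[CH2:4]=[C:3](C)C=O`. The varied group sits directly on an atom that gains a bond. C7-C3 forms, C2-C4 forms, C7-N9 drops to a double bond, and C3-C4 drops to a single bond. Each product is a five-membered ring.

From these structures alone the forecaster reasoned that electrons would flow from the three-atom partner into the empty orbital of the alkene. The forecaster expected the formyl group to lower that orbital strongly through conjugation. It reasoned that the trifluoromethyl group would act by induction alone and lower the orbital less. It also thought that the trifluoromethyl group on C3 would hinder the approach of C7. The forecaster concluded that the formyl member would have the lower barrier, and it guessed a size for the gap.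

Barriers are counted from the separated molecules; unless something else is named they are given in electronic energy, in the gas phase, at ωB97M-V/def2-TZVP//B3LYP-D3(BJ)/def2-SVP. The blind forecast that the formyl member would have the lower barrier holds: the barrier in electronic energy above the separated molecules at ωB97M-V/def2-TZVP//B3LYP-D3(BJ)/def2-SVP in the gas phase for the trifluoromethyl member, 5.2 kcal/mol, is higher than that for the formyl member, 3.8 kcal/mol. As to the size of the gap, the blind forecast of 5.0 kcal/mol for the gap by which the formyl member would lie below the other, both barriers taken in electronic energy above the separated molecules at ωB97M-V/def2-TZVP//B3LYP-D3(BJ)/def2-SVP in the gas phase, came out 3.6 kcal/mol too large. Stepping from one group to the other, the barrier in electronic energy above the separated molecules at ωB97M-V/def2-TZVP//B3LYP-D3(BJ)/def2-SVP in the gas phase of the trifluoromethyl member lies 1.4 kcal/mol above that of the formyl member.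

Now look inside each transition state. The bond orders are of Wiberg's kind, in the IAO basis and the charges are IAO charges, at B3LYP-D3(BJ)/def2-SVP. The varied group stands on C3. The bond to ask about now is C7-C3. The share of its change in bond order that C7-C3 has made at the transition state of the formyl member, 16%, is smaller than that at the transition state of the trifluoromethyl member, 22%. Next, set the two forming bonds beside each other in one member: at the transition state of the trifluoromethyl member, C2-C4 and C7-C3 are about equally far along. Then turn to the other forming bond and to the charges on the reacting carbons. The two members are about the same in the share of its change in bond order that C2-C4 has made, the charge on C7, the charge on C2, the charge on C3 and the charge on C4, all at the transition state. As for the place of this point along the path, the transition state is early in both members.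

Where the step ends is the next thing to ask about. The reaction energy in electronic energy between the separate, relaxed molecules of the two sides at ωB97M-V/def2-TZVP//B3LYP-D3(BJ)/def2-SVP in the gas phase for the formyl member, -71.4 kcal/mol, is higher than that for the trifluoromethyl member, -76.9 kcal/mol. The optimised geometries come with barriers of their own: the barrier in electronic energy above the separated molecules at B3LYP-D3(BJ)/def2-SVP in the gas phase for the trifluoromethyl member, 2.5 kcal/mol, is higher than that for the formyl member, 0.9 kcal/mol.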